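`CN(C)C(=O)[C:6]1=[CH:5][CH:8]=[CH:9][CH2:7][S:4](=O)(=O)[CH2:3]1`

Take C7-S4 and C3-S4, the two bonds that have to break, and read them in the reaction as drawn: `CN(C)C(=O)[C:6]1=[CH:5][CH:8]=[CH:9][CH2:7][S:4](=O)(=O)[CH2:3]1>>CN(C)C(=O)[C:6](/[CH:5]=[CH:8]\[CH:9]=[CH2:7])=[CH2:3].O=[S:4]=O`. As drawn, from left to right, this step is a cheletropic loss of sulfur dioxide from a 2,7-dihydrothiepine 1,1-dioxide to a hexa-1,3,5-triene whose middle double bond is cis along the chain. What does the reactant look like? It is a seven-membered ring, and you can trace it from S4 through C3, C6, C5, C8, C9 and C7 back to S4. S4 carries two doubly bonded oxygens. Which carbons hold the sulfur in the ring? C3 and C7, both methylene groups, one on each side of S4. C6 bears the dimethylamide group and is doubly bonded to C5. C8 and C9 share the other ring double bond, and C5, C8 and C9 each carry one hydrogen. Now break C7-S4 and C3-S4: the ring opens, and S4 leaves with its two oxygens as sulfur dioxide. What is new in the open chain? C3 and C7 are now methylene ends. C6-C3 rises to a double bond, C7-C9 rises to a double bond, and C8-C5 rises to a double bond, while C9-C8 drops to a single bond and C5-C6 drops to a single bond. Geometries from B3LYP-D3(BJ)/def2-SVP; on them electronic energies in the gas phase, barriers from the reactant at its lowest located minimum. Between M06-2X/def2-TZVP and ωB97M-V/def2-TZVP this step's barrier moves by +2.8 kcal/mol: from 33.1 kcal/mol to 35.9 kcal/mol. The 109 steps of its class computed alike show +2.7 kcal/mol in the median for that change, eight of ten between +2.5 kcal/mol and +3.0 kcal/mol: this step lies inside that span. The rule to carry over to a next step of this class computed alike: barrier at M06-2X/def2-TZVP plus the class's median gives the barrier at ωB97M-V/def2-TZVP, within 0.3 kcal/mol for eight of ten or more of the steps counted. For this step the sum of 33.1 kcal/mol and the median is 35.8 kcal/mol; the barrier at ωB97M-V/def2-TZVP is 35.9 kcal/mol, 0.1 kcal/mol away, within the allowance; without the median the distance is 2.8 kcal/mol. This step is one of the 109 steps counted.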